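`Cl[C:6]1=[C:5](c2cccnc2)[C@H:4]2CC[C@@H:2]1[C:1]2=[O:8]`

At the reactant end of the path stands a bridged cyclic ketone. C1 is the carbonyl carbon, double-bonded to O8 and set as a one-atom bridge between the ring-junction carbons C2 and C4. Each of these two carbons carries one hydrogen. C2 is also joined to C6, which bears the chlorine, and C4 to C5, which bears a pyridine ring through one of its carbons. C6 and C5 share the one double bond of the carbocyclic skeleton. Two methylene groups link C2 and C4 on the other side. The carbon skeleton without the carbonyl bridge is a six-membered ring.

The step as drawn is `Cl[C:6]1=[C:5](c2cccnc2)[C@H:4]2CC[C@@H:2]1[C:1]2=[O:8]>>[O+:8]#[C-:1].Cl[C:6]1=[CH:2]CC[CH:4]=[C:5]1c1cccnc1`. As drawn, from left to right, this step is a cheletropic loss of carbon monoxide from a cyclic ketone to a diene.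

Two bonds break, C2-C1 and C4-C1, and both belong to the carbonyl carbon. C1 departs with O8 as carbon monoxide. C1-O8 is drawn double in the ketone and triple in carbon monoxide, where C1 carries a formal negative charge and O8 a formal positive one. In the ring that stays, C2-C6 rises to a double bond, C5-C4 rises to a double bond, and C6-C5 drops to a single bond. The chlorine stays on C6 and the pyridine ring on C5.

The setting, unless another is named: electronic energy, B3LYP-D3(BJ)/def2-SVP, the gas phase, with a barrier measured from the minimum at the reactant end of the path. Charges are IAO charges and bond orders are Wiberg bond orders in the IAO basis.

The two bonds to watch on the way are C2-C1 and C4-C1. 4% of the way along the stretch of the path in which the bonds change, the electronic energy at B3LYP-D3(BJ)/def2-SVP in the gas phase lies 10.5 kcal/mol above the minimum at the reactant end of the path; C2-C1 measures 1.67 Å (bond order 0.82), C4-C1 measures 1.59 Å (0.88).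

Where does the transition state lie? The transition state comes at 50% of the stretch of the path in which the bonds change. How far have the bond changes come there? Judged by how far the bond changes have come at the transition state, 57% on average (under 40% early, over 60% late), the transition state is central; the per cent of the stretch says where it lies on the way, which is another measure. Along the path the bonds change in one stage. How high is the barrier? The climb comes out as a 35.5 kcal/mol barrier at B3LYP-D3(BJ)/def2-SVP in the gas phase, in electronic energy, above the minimum at the reactant end of the path. Beside it stands a 38.1 kcal/mol barrier at ωB97M-V/def2-TZVP//B3LYP-D3(BJ)/def2-SVP in the gas phase, in electronic energy, above the minimum at the reactant end of the path.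

Look again at C2-C1 and C4-C1, the bonds that tie C1 to the ring. 96% of the way along the stretch of the path in which the bonds change, the electronic energy at B3LYP-D3(BJ)/def2-SVP in the gas phase lies 21.1 kcal/mol above the minimum at the reactant end of the path; C2-C1 measures 2.64 Å (bond order 0.06), C4-C1 measures 2.58 Å (0.06). From the point at 96% of that stretch the energy has 11.2 kcal/mol yet to fall to the minimum at the product end of the path. Overall, the step comes with a reaction energy of 9.9 kcal/mol at B3LYP-D3(BJ)/def2-SVP in the gas phase, in electronic energy, between the minima at the two ends of the path.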